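I start with what the forecaster could see. It had the structures, the bonds that change, the level and the medium. It had no number from the calculation, and neither do I at this point. So I take the drawing first.

The step is `CCOC(=O)c1ccc(/[C:5]([N:7]=[N+:8]=[N-:3])=[N:2]\C)cc1>>CCOC(=O)c1ccc(-[c:5]2[n:7][n:8][n:3][n:2]2C)cc1`. The step drawn here, read from left to right, is an azide-tetrazole ring closure.

I read the left side. C5 carries the aryl ring with its ester group. C5 is double-bonded to N2, and N2 bears a methyl group. C5 also holds the azide chain N7, N8, N3, and that chain ends at N3. Now the right side. The product has a five-membered ring of one carbon and four nitrogens. I count the changes. One bond forms, N2-N3, and none breaks. Three others change their order: C5-N7, N2-C5 and N8-N3.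

Now the forecaster's reasoning. The forecaster pictured the lone pair on N2 attacking N3. It reasoned that the reactant as drawn would already have that lone pair aimed at the azide chain. It thought the azide would have to bend in toward N2. It reasoned that this bending would be the main cost of the barrier. The forecaster expected the ester group to raise the barrier slightly. The methyl group on N2 should help slightly. From all this it guessed a value for the barrier. It expected N2-N3 to be still long at the transition state. That length should lie about midway between the contact in the reactant and the ring bond in the product. The forecaster argued that a strongly downhill closure would pull the transition state toward the reactant side. It reasoned that the large reorganization of the azide would keep the transition state from being very early. The forecaster concluded that the transition state would be central.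

I turn to the calculation, and I take the path itself first. The saddle point has a single imaginary frequency of 283i cm-1, and the path has a single stage.

Energies now. Unless something else is named, an energy here is an electronic energy at ωB97M-V/def2-TZVP on geometries from B3LYP-D3(BJ)/def2-SVP in the gas phase, and a barrier is counted from the reactant at its lowest located minimum. The calculation gives a barrier of 13.9 kcal/mol in electronic energy above the reactant at its lowest located minimum at ωB97M-V/def2-TZVP//B3LYP-D3(BJ)/def2-SVP in the gas phase. The blind forecast of 18.0 kcal/mol for the barrier in electronic energy above the reactant at its lowest located minimum at ωB97M-V/def2-TZVP//B3LYP-D3(BJ)/def2-SVP in the gas phase lies 4.1 kcal/mol over the calculated value. For the whole step I write down a reaction energy of -23.4 kcal/mol in electronic energy between the separate, relaxed molecules of the two sides at ωB97M-V/def2-TZVP//B3LYP-D3(BJ)/def2-SVP in the gas phase.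

On to the new bond. The optimised structure has N2-N3 measuring 2.19 Å at the transition state. The forecast of 2.00 Å for N2-N3 is 0.19 Å shorter than the calculated value. My reference for that bond is N2-N3 measuring 1.35 Å at the product end of the path.

The electrons come next. By bond order is meant the Wiberg bond order in the IAO basis, by charge the IAO charge, at B3LYP-D3(BJ)/def2-SVP. The calculation places -0.32 e on N2 at the reactant end of the path, then -0.25 e on N2 at the transition state. For the azide end it places -0.13 e on N3 at the reactant end of the path, then -0.08 e on N3 at the transition state.

Where does the saddle point sit on the path? The changing bonds show a bond order of 0.32 for N2-N3, a bond order of 1.09 for C5-N7 and a bond order of 1.74 for N2-C5. Beside them stands a bond order of 2.21 for N8-N3. N2-N3 stands at 23% of its change in bond order. The blind forecast that the transition state would be central does not hold: the saddle point is early.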